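Look at the step as drawn: `c1c2c(ccc1)cccc2NC(Nc1nc([c:6](c(C)c1C)[O-:9])C)=O.[CH3:4][Br:8]>>[c:6]1([O:9][CH3:4])c(C)c(c(NC(=O)Nc2c3ccccc3ccc2)nc1C)C.[Br-:8]`. What sits on the reacting atoms? The substrate is built on a six-membered ring with one nitrogen in it, and three of the ring carbons carry methyl groups. O9 sits on C6 and bears the negative charge, and the two ring carbons beside C6 each carry one of those methyl groups. A urea group stands on the ring carbon next to the ring nitrogen, and its other nitrogen holds a naphthalene ring. On the other side, C4 in the bromomethane carries three hydrogens and Br8.

Which bonds have to change? O9-C4 forms and C4-Br8 breaks, so C4 is the one atom shared by both bonds. In the products the methyl group sits on O9, and Br8 stands alone with the negative charge. In kind, the step is an SN2 attack on an alkyl halide by an aryloxide.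

That leaves you with some open questions. How long are the two bonds at the saddle point? Which partner gives electrons? How high is the barrier?

Take the reactant side: the bromomethane has C4-Br8 at 1.96 Å at the path's start. Now turn to the two bonds at the centre of the step. The calculation finds 2.02 Å for O9-C4 and 2.36 Å for C4-Br8 in the transition structure. And the product side? There the new bond has an O9-C4 separation of 1.43 Å at the product end of the path.

What angle do the two bonds make at C4? The computed structure shows O9-C4-Br8 at 178° at the saddle point.

Lengths alone tell you only part of the story, so turn to bond orders. Note that GFN2-xTB provided both the charges and the Wiberg bond orders. What do the two reacting bonds look like in those terms? The computed structure carries an O9-C4 bond order of 0.33 at the saddle, beside a C4-Br8 bond order of 0.56. What about C6-O9, drawn single on both sides? That bond shows a C6-O9 bond order of 1.27.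

Which partner gives electrons, then? You can read it from the charges: the substrate has given up charge at the saddle point. The other side of that question is answered as well: the bromomethane has taken up charge at the saddle point.

One question remains, and it is the height of the step. The origin of both geometries and energies is a neural network potential named OrbMol v2. For the energy, note that barriers start from the complex of the two partners, in gas-phase free energy (Grimme's treatment of low modes, 298 K, 1 atm), save where noted. This step has a 12.5 kcal/mol barrier. One starting conformer underlies the barrier. The potential approximates ωB97M-V/def2-TZVPD.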